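This case begins with a forecaster who could see the structures, the bonds that change, the level and the medium, and who could see no number of the calculation. The reaction as drawn is `COc1ccc([C:2]2=[CH:6][C@H:8]3O[C@@H:1]2[CH:7]=[CH:9]3)cc1>>COc1ccc([C:2]#[CH:6])cc1.o1[cH:8][cH:9][cH:7][cH:1]1`. As drawn, from left to right, this step is a retro-Diels-Alder loss of an alkyne from a 7-oxanorbornadiene to a furan. Oxygen bridges C1 and C8 in the reactant. C7 and C9 share a double bond, as do C2 and C6. C2 carries the methoxy-bearing aryl ring, and C6 carries a hydrogen. C1-C2 and C8-C6 are the two bonds that break. C1, C7, C9 and C8 stay with the oxygen to make the furan, and C2 and C6 stay with the aryl ring in the alkyne.

The forecaster reasoned that the loss of the alkyne should be mildly uphill in electronic energy, so the transition state should not be early. The forecaster pictured both breaking bonds stretched to a geometry between the bonded reactant and the separated fragments, and it concluded that the transition state would be central. The forecaster argued that stretching C1-C2 would build partial electron deficiency or radical character on C2. It reasoned that the methoxy-bearing aryl ring could delocalize this character and that the hydrogen on C6 could offer no such help. The forecaster concluded that C1-C2 should be stretched noticeably farther than C8-C6. The forecaster reasoned that the aryl group should give the barrier only modest help.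

The calculation locates a saddle point with a single imaginary frequency of 519i cm-1, and along the path the bonds change in one stage. The bond between the ring carbon C8 and the alkene carbon C6 starts from a C8-C6 distance of 1.54 Å at the reactant end of the path and stands at a C8-C6 distance of 2.04 Å at the transition state. The forecast of 2.10 Å for C8-C6 was 0.06 Å too long, which counts as a hit. The bond from C1 to the aryl-bearing carbon starts from a C1-C2 distance of 1.56 Å at the reactant end of the path and stands at a C1-C2 distance of 2.27 Å at the transition state. The forecast of 2.30 Å for C1-C2 was 0.03 Å too long, which counts as a hit. C1-C2 at the transition state, 2.27 Å, is longer than C8-C6, 2.04 Å. C8-C6 makes up 59% of the stretching of the two breaking bonds in the imaginary mode, and C1-C2 makes up 41% of the stretching of the two breaking bonds in the imaginary mode.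

How far have the bonds come at this point? Charges are IAO charges and bond orders are Wiberg bond orders in the IAO basis. The optimised structure has C8-C6 with a bond order of 0.45 at the transition state and C1-C2 with a bond order of 0.33. Within the furan part it has C8-C9 with a bond order of 1.28, C7-C1 with a bond order of 1.33 and C9-C7 with a bond order of 1.54. The alkyne part has C2-C6 with a bond order of 2.34. C8-C6 has made 53% of its change in bond order, and C1-C2 has made 65% of its change in bond order. The two breaking bonds have made 59% of their change in bond order on average, with a synchronicity of 0.90 at the transition state. The blind forecast that the transition state would be central holds: the saddle point is central.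

The energy of the step comes next. Unless something else is named, an energy here is an electronic energy at B3LYP-D3(BJ)/def2-SVP in the gas phase, and a barrier is counted from the reactant at its lowest located minimum. For the two sides the calculation gives a reaction energy in electronic energy between the separate, relaxed molecules of the two sides at B3LYP-D3(BJ)/def2-SVP in the gas phase that comes to 11.8 kcal/mol. The climb to the saddle point is a barrier in electronic energy above the reactant at its lowest located minimum at B3LYP-D3(BJ)/def2-SVP in the gas phase that comes to 35.9 kcal/mol. The blind forecast of 30.0 kcal/mol for the barrier in electronic energy above the reactant at its lowest located minimum at B3LYP-D3(BJ)/def2-SVP in the gas phase was 5.9 kcal/mol too low.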